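`C/[N:7]=[N+:2](\C)[N-:5]C(=O)C(F)(F)F.COC(=O)[CH:9]=[CH2:3]`

Each reaction joins the same dipole, `C/[N:7]=[N+:2](\C)[N-:5]C(=O)C(F)(F)F`, to a terminal alkene. The three reacting atoms of the dipole are all nitrogen: N7 carries a methyl group, the positively charged N2 carries a methyl group, and the negatively charged N5 carries the trifluoroacetyl group. The alkene has a methylene end, C3, and a substituted end, C9. In the methoxycarbonyl member the alkene is `[CH2:3]=[CH:9]C(=O)OC`, with the ester group on C9; in the methyl member it is `[CH2:3]=[CH:9]C`, with a methyl group on C9. The reaction of the methoxycarbonyl member, as drawn, is `C/[N:7]=[N+:2](\C)[N-:5]C(=O)C(F)(F)F.COC(=O)[CH:9]=[CH2:3]>>COC(=O)[C@H:9]1[N:7](C)[N:2](C)[N:5](C(=O)C(F)(F)F)[CH2:3]1`. Two new bonds form, N7-C9 and N5-C3, and a ring of five atoms closes. The group that varies sits directly on an atom that gains a bond.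

The forecaster reasoned that the dipole would act as the nucleophilic partner. It expected the ester group to lower the empty orbital of the alkene and to make C3 strongly electrophilic. It reasoned that the ester would also offer conjugation at C9. A methyl group on C9 should slightly raise that orbital and offer no such conjugation, which would leave a poorer electrophile. The forecaster expected the methoxycarbonyl member to have the lower barrier, and it guessed a size for the gap as well.

Barriers are counted from the separated molecules; unless something else is named they are given in electronic energy, in the gas phase, at ωB97M-V/def2-TZVP//B3LYP-D3(BJ)/def2-SVP. The members are compared by their exo transition states, and the endo ones are left out. Now the direction of the effect. The blind forecast that the methoxycarbonyl member would have the lower barrier holds: the barrier in electronic energy above the separated molecules at ωB97M-V/def2-TZVP//B3LYP-D3(BJ)/def2-SVP in the gas phase for the methyl member, 10.8 kcal/mol, is higher than that for the methoxycarbonyl member, 6.5 kcal/mol. The barrier in electronic energy above the separated molecules at ωB97M-V/def2-TZVP//B3LYP-D3(BJ)/def2-SVP in the gas phase of the methoxycarbonyl member lies 4.3 kcal/mol below that of the methyl member. The blind forecast of 4.0 kcal/mol for the gap by which the methoxycarbonyl member would lie below the other, both barriers taken in electronic energy above the separated molecules at ωB97M-V/def2-TZVP//B3LYP-D3(BJ)/def2-SVP in the gas phase, came out 0.3 kcal/mol too small, which counts as a hit.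

At the transition state the reacting atoms form a ring of five atoms in each member. The varied group stands on C9. The next bond to ask about is N7-C9. N7-C9 at the transition state of the methoxycarbonyl member, 2.17 Å, is longer than that bond at the transition state of the methyl member, 2.12 Å. How far that bond has come needs a measure of its own. Bond orders are Wiberg bond orders in the IAO basis, at B3LYP-D3(BJ)/def2-SVP. The share of its change in bond order that N7-C9 has made at the transition state of the methyl member, 38%, and that at the transition state of the methoxycarbonyl member, 36%, are about the same.

The partner bond, N5-C3, joins the methylene end of the alkene to the nitrogen with the trifluoroacetyl group. At this bond, N5-C3 at the transition state of the methyl member, 2.16 Å, is longer than that bond at the transition state of the methoxycarbonyl member, 2.02 Å. In bond order, the share of its change in bond order that N5-C3 has made at the transition state of the methyl member, 35%, is smaller than that at the transition state of the methoxycarbonyl member, 44%.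

Within the methyl member, N7-C9 at the transition state of the methyl member, 2.12 Å, is shorter than N5-C3, 2.16 Å, and N7-C9 and N5-C3 are about equally far along at the transition state of the methyl member. Within the methoxycarbonyl member, N5-C3 at the transition state of the methoxycarbonyl member, 2.02 Å, is shorter than N7-C9, 2.17 Å. Placed on the path, the transition state of the methyl member is early, while the transition state of the methoxycarbonyl member is central.

Where the step ends comes next. The reaction energy in electronic energy between the separate, relaxed molecules of the two sides at ωB97M-V/def2-TZVP//B3LYP-D3(BJ)/def2-SVP in the gas phase for the methoxycarbonyl member, -44.2 kcal/mol, is higher than that for the methyl member, -45.6 kcal/mol. Returning to the barriers, the barrier in electronic energy above the separated molecules at B3LYP-D3(BJ)/def2-SVP in the gas phase for the methyl member, 3.8 kcal/mol, is higher than that for the methoxycarbonyl member, -1.4 kcal/mol.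

Does the N5-C3 distance at the transition state go along with the barrier in this pair?

In this pair the lower barrier in electronic energy above the separated molecules at ωB97M-V/def2-TZVP//B3LYP-D3(BJ)/def2-SVP in the gas phase goes with the shorter N5-C3 distance at the transition state.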